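`C/[N:9]=[N+:7](\C)[N-:3]c1ccccc1.FC(F)(F)[C:5]#[CH:1]`

What happens to the barrier of this ring closure when the phenyl group on N3 is exchanged for a (methoxycarbonyl)methyl group?

Let us begin with the drawings. The chain runs N3, N7, N9. N7 carries a formal positive charge and a methyl group, N9 carries a methyl group, and N3 carries the formal negative charge. The alkyne partner has a hydrogen on C1 and a trifluoromethyl group on C5. N3 bonds to C1 and N9 bonds to C5, closing a ring of five atoms. The exchanged group stands directly on N3, one of the atoms that forms a new bond. Phenyl sits there in `C/[N:9]=[N+:7](\C)[N-:3]c1ccccc1`, and the (methoxycarbonyl)methyl group sits there in `C/N=[N+](\C)[N-]CC(=O)OC`.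

What would one expect from these structures? The forecaster reasoned that phenyl on N3 would be conjugated with the nitrogen lone pair, and that this would make N3 less nucleophilic toward C1. It also reasoned that bonding to C1 would cost the phenyl member part of that conjugation. The forecaster thought that the ester group behind its saturated carbon would withdraw by induction only. It expected N3 of that member to stay a good nucleophile. The forecaster concluded that the phenyl member would have the higher barrier, and it expected a gap of a definite size.

Unless something else is named, an energy here is an electronic energy at ωB97M-V/def2-TZVP on geometries from B3LYP-D3(BJ)/def2-SVP in the gas phase, and a barrier is counted from the separated molecules. The blind forecast that the (methoxycarbonyl)methyl member would have the lower barrier does not hold: the barrier in electronic energy above the separated molecules at ωB97M-V/def2-TZVP//B3LYP-D3(BJ)/def2-SVP in the gas phase for the (methoxycarbonyl)methyl member, 12.0 kcal/mol, is higher than that for the phenyl member, 10.4 kcal/mol. On the size of the gap, the blind forecast of 2.5 kcal/mol for the gap by which the (methoxycarbonyl)methyl member would lie below the other, both barriers taken in electronic energy above the separated molecules at ωB97M-V/def2-TZVP//B3LYP-D3(BJ)/def2-SVP in the gas phase, came out 4.1 kcal/mol too large. Going from phenyl to the (methoxycarbonyl)methyl group on N3, the barrier in electronic energy above the separated molecules at ωB97M-V/def2-TZVP//B3LYP-D3(BJ)/def2-SVP in the gas phase of the (methoxycarbonyl)methyl member lies 1.6 kcal/mol above that of the phenyl member. For the method that supplied the geometries, the barrier in electronic energy above the separated molecules at B3LYP-D3(BJ)/def2-SVP in the gas phase for the phenyl member, 6.7 kcal/mol, and that for the (methoxycarbonyl)methyl member, 6.9 kcal/mol, are about the same.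

Now let us go through the transition states one bond at a time. The exchange was made on N3. The bond to ask about next is N3-C1. In the calculation, N3-C1 at the transition state of the (methoxycarbonyl)methyl member, 2.09 Å, is shorter than that bond at the transition state of the phenyl member, 2.15 Å. The other new bond lies at the opposite end of the chain, and there N9-C5 at the transition state of the (methoxycarbonyl)methyl member, 2.18 Å, is longer than that bond at the transition state of the phenyl member, 2.10 Å. Read within one member at a time, N3-C1 at the transition state of the phenyl member, 2.15 Å, is longer than N9-C5, 2.10 Å, while N3-C1 at the transition state of the (methoxycarbonyl)methyl member, 2.09 Å, is shorter than N9-C5, 2.18 Å.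

How far each bond has come is the next thing to ask, and the bond orders are of Wiberg's kind, in the IAO basis, at B3LYP-D3(BJ)/def2-SVP. N9-C5 and N3-C1 are about equally far along at the transition state of the phenyl member. The two members are about the same in the share of its change in bond order that N9-C5 has made and the share of its change in bond order that N3-C1 has made, all at the transition state. Along the path as a whole, the transition state is early in both members. At the end of the step, with the ring closed, the reaction energy in electronic energy between the separate, relaxed molecules of the two sides at ωB97M-V/def2-TZVP//B3LYP-D3(BJ)/def2-SVP in the gas phase for the (methoxycarbonyl)methyl member, -59.0 kcal/mol, is higher than that for the phenyl member, -64.0 kcal/mol.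

Does the N9-C5 distance go along with the barrier here?

In this pair the lower barrier in electronic energy above the separated molecules at ωB97M-V/def2-TZVP//B3LYP-D3(BJ)/def2-SVP in the gas phase goes with the shorter N9-C5 distance at the transition state.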